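The bonds to account for in `Cl[C:4]1=[C:2](c2ccncc2)[CH2:5][C:9](=[O:3])[CH2:6]1>>[O+:3]#[C-:9].Cl[C:4](=[CH2:6])[C:2](c1ccncc1)=[CH2:5]` are C6-C9 and C5-C9: both break, and no bond forms between atoms that were previously unconnected. The reactant is a ketone with a five-membered ring. Its carbonyl carbon C9 carries O3 and stands between two methylene carbons, C5 and C6. C5 is joined to C2 and C6 to C4, and C4-C2 is the double bond of the ring. C4 bears a chlorine atom. C2 bears a pyridine ring, attached through the carbon opposite the ring nitrogen. With both of its ring bonds broken, C9 departs with O3 as carbon monoxide, drawn with a triple bond between these two atoms, a negative formal charge on C9 and a positive one on O3. The ring opens to a diene with a chain of four carbons: C6-C4 rises to a double bond, C2-C5 rises to a double bond, and C4-C2 drops to a single bond. C5 and C6 are now methylene ends.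

For this reaction's class there is a card (a summary in numbers, counted over reactions of one class), made from 32 reactions that we computed ourselves; as drawn, each is a cheletropic loss of carbon monoxide from a cyclic ketone to a diene; without exception they start from a 3-cyclopentenone with a chloro, methoxycarbonyl, methyl, phenyl or trifluoromethyl group on one double-bond carbon and an aryl or hetaryl group on the other. From member to member of the card the group on the other double-bond carbon changes. Measured from the minimum at the reactant end of the path, every barrier here is an electronic energy at ωB97M-V/def2-TZVP//B3LYP-D3(BJ)/def2-SVP in the gas phase. Eight of ten barriers of the card lie between 55.0 kcal/mol and 58.1 kcal/mol; the median is 57.3 kcal/mol. As an estimate for a member left out, the median of the others has a mean absolute error of 0.9 kcal/mol; for 81% of the members it lies within two kcal/mol. For this reaction the estimate, the median of the other members, is 57.3 kcal/mol. 56.9 kcal/mol is the barrier from this reaction's own calculation. Against the card's middle eight tenths this barrier lies inside the span. The estimate is 0.4 kcal/mol too high; this miss is smaller than the card's mean error, 0.9 kcal/mol. The card tells the two breaking bonds by their length: in each of its reactions the shorter one and the longer one; at the saddle point, eight of ten of the card's reactions show the shorter breaking bond (C5-C9 here) at 2.07 Å to 2.12 Å; estimate 2.08 Å, calculation 2.09 Å; eight of ten of the card's reactions show the longer breaking bond (C6-C9 here) at 2.13 Å to 2.19 Å; estimate 2.16 Å, calculation 2.16 Å.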